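`C/[N:2]=[N:12]/[N:9](C)[C:4](=O)O>>C/[N:2]=[N+:12](\[C:4](=O)O)[N-:9]C` is the first reaction, and `C1[NH:13][C@H:5]1[C:3]#[CH:7]>>C([NH2:13])[C-:5]=[C:3]=[CH+:7]` is the second.

Between the shift of a carboxyl group from one nitrogen of a triazene to the next and the hydrogen shift that opens an ethynylaziridine, how do the two barriers stand to each other in electronic energy, and which is the higher in free energy?

The first reaction starts from `C/[N:2]=[N:12]/[N:9](C)[C:4](=O)O`. It is a chain of three nitrogen atoms, a triazene, with a methyl group at each end. N2 carries one methyl group and is joined by a double bond to N12, the middle nitrogen. N12 is joined by a single bond to N9. N9 carries the other methyl group and also C4, the carbon of a carboxyl group. This end of the chain is a carbamic acid. The reactant is drawn free of formal charges.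

One bond breaks and one forms. N9-C4 breaks, and C4-N12 forms. The carboxyl group moves by one place along the chain, from the end nitrogen to the middle one. Its carbonyl oxygen and its hydroxyl group are drawn alike on both sides of the arrow. The product is `C/[N:2]=[N+:12](\[C:4](=O)O)[N-:9]C`. In it N12 has three neighbours, N2, N9 and C4, and is drawn with a positive formal charge. N9 keeps its methyl group, has two neighbours, and is drawn with a negative formal charge. The double bond from N2 to N12 is drawn on both sides. New at the end are a carbon-nitrogen bond at the middle of the chain and a pair of opposite formal charges on neighbouring nitrogen atoms. Every hydrogen stays on the atom that held it at the start.

The second reaction starts from `C1[NH:13][C@H:5]1[C:3]#[CH:7]`. The molecule is an aziridine, a ring of three atoms, with an ethynyl group on one ring carbon. The ring is made of a methylene carbon, N13 and C5. N13 carries one hydrogen. C5 carries H5 and the ethynyl group, in which C3 is joined to C5 by a single bond and to C7 by a triple bond. C7 carries the terminal hydrogen.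

Two bonds break and one forms. C5-H5 breaks and N13-H5 forms. H5 passes from the ring carbon to the ring nitrogen beside it. C5-N13 breaks, and the ring is open. C3-C5 rises to a double bond. The triple bond between C3 and C7 is drawn as a double bond in the product, `C([NH2:13])[C-:5]=[C:3]=[CH+:7]`. There N13 belongs to an amino group with two hydrogens, held by the methylene carbon, which is still bonded to C5. C5 has no hydrogen and is drawn with a negative formal charge. C3 stands between two double bonds. C7 keeps its one hydrogen and is drawn with a positive formal charge.

The drawings have several things in common. Each reactant is a single molecule free of formal charges, and each product is a single molecule drawn with one positive and one negative formal charge. In each, something leaves one atom and lands on the atom beside it.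

They also part in several ways. What moves is a whole carboxyl group in the triazene and a single hydrogen atom in the aziridine. The triazene is an open chain at both ends of the arrow, while the aziridine ring opens. The charges of the one product sit on two neighbouring nitrogen atoms, those of the other on two carbon atoms with a third carbon between them. The triazene acid holds two oxygen atoms, the ethynylaziridine none.

Read off the two drawings, in the second reaction a hydrogen is among the atoms whose bonds form or break, in the first reaction none is; both start from one molecule and end as one.

The level is ωB97M-V/def2-TZVP on geometries from B3LYP-D3(BJ)/def2-SVP in the gas phase throughout; each barrier is counted from the minimum at the reactant end of the path. Zero-point and thermal terms come from a frequency calculation at B3LYP-D3(BJ)/def2-SVP, at 298.15 K.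

From electronic energy to free energy, the first reaction's barrier in kcal/mol reads 63.3 (electronic energy), 61.1 (zero-point energy added), 61.1 (enthalpy), 61.1 (free energy, harmonic, 1 atm), 61.2 (free energy, low modes after Grimme, 1 M).

The barrier of the second reaction, kind by kind, in kcal/mol: 62.6 (electronic energy), 59.0 (with zero-point energy), 59.1 (enthalpy), 58.9 (free energy, harmonic, 1 atm), 58.9 (free energy, low modes after Grimme, 1 M).

From 1 atm to 1 M neither free-energy barrier moves: in each reaction one species becomes one saddle point. What is left of the last step once the standard state is set aside, about 0.0 in the first reaction and about 0.0 kcal/mol in the second, is the low modes' treatment after Grimme.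

The carboxyl shift along the triazene can be set beside other reactions of its kind: among the 5,257 reactions from one molecule with no hydrogen among the atoms whose bonds form or break the zero-point step has a median of -1.9 and its first and last tenth at -3.3 and -0.8 kcal/mol: the first reaction's, -2.2 kcal/mol, lies between these two tenths. For the hydrogen transfer that opens the aziridine the calculations offer a family too: -3.6 kcal/mol is the second reaction's zero-point step; the 624 reactions from one molecule, where a hydrogen goes from carbon to nitrogen, have a median of -3.9, with the first tenth at -4.9 and the last at -3.1 kcal/mol: it lies between the two tenths.

With the triazene and the aziridine side by side, zero-point energy shifts the second reaction's barrier by -3.6 and the first reaction's by -2.2 kcal/mol; 1.4 kcal/mol lies between the two steps, and the lower one is the second reaction's.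

Counted off the drawings, the triazene acid has seven bonds to hydrogen, six in its two methyl groups and one in the hydroxyl group, and the ethynylaziridine has five. In the computed spectra, above 2,500 cm-1 the first reaction has seven modes in the reactant and seven at the saddle point, the second five and four; in both the first count equals the number of bonds to hydrogen atoms.

Where the aziridine opens, C5-H5 breaks and N13-H5 forms. Of the two zero-point steps the modes above 2,500 cm-1 give -0.2 in the first reaction and -4.6 kcal/mol in the second, 4.4 kcal/mol apart, the lower in the second reaction; all other modes together give -2.0 in the first and +1.0 kcal/mol in the second.

Pairs of one reaction that moves a hydrogen and one that leaves its hydrogens in place have been counted as well: as in 79 of 100 pairs of this kind, the reaction with a hydrogen among the atoms whose bonds form or break has the lower zero-point step. The modes above 2,500 cm-1 are the stretches of the bonds to hydrogen; in the second reaction the hydrogen whose bond breaks has no such stretch at the saddle point, and that stretch's zero-point energy comes off the barrier.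

Back to the carboxyl shift and the ring opening as a pair: in electronic energy the two barriers lie within 1.0 kcal/mol of each other; in free energy (low modes after Grimme, 1 M) the first reaction's is the higher by 2.3 kcal/mol.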